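I start at the reactant end, with every bond still as drawn. The molecule is `C/[CH:1]=[C:2](\C)O[C:8](=O)[NH:4]C`. I read it atom by atom. C1 carries a hydrogen and a methyl group and is double-bonded to C2. C2 carries a methyl group and an oxygen. That oxygen leads to C8, the carbonyl carbon. C8 is bonded to N4, and N4 holds a hydrogen and a methyl group.

Now the product, `C[C@@H:1]([C@:2]1(C)O[C:8]1=O)[NH:4]C`. I compare the connections. C8 is joined to C2 there, and both are joined to the same oxygen, so a ring of three atoms has closed. N4 now sits on C1. N4 is gone from C8.

I commit to the list of changes. C8-C2 forms. N4-C1 forms. C8-N4 breaks. C2-C1 drops to a single bond. The whole thing is `C/[CH:1]=[C:2](\C)O[C:8](=O)[NH:4]C>>C[C@@H:1]([C@:2]1(C)O[C:8]1=O)[NH:4]C`. The reacting atoms are C1, C2, C8 and N4, and at the transition state they form a ring of four atoms.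

What is open? Where on the path does the transition state lie? How high is it? Do these changes come all at once, or one after the other?

I need two conventions in place to go on. On energies, barriers are counted from the minimum at the reactant end of the path; unless something else is named they are given in electronic energy, in the gas phase, at B3LYP-D3(BJ)/def2-SVP. On bonding, the bond orders are of Wiberg's kind, in the IAO basis.

Now I walk the path. I stop at the start of the stretch and look at three distances: from C8 to C2, from N4 to C1, and from C8 to N4. In the calculation, 2% into the stretch of the path in which the bonds change, the electronic energy at B3LYP-D3(BJ)/def2-SVP in the gas phase stands at 44.2 kcal/mol above the minimum at the reactant end of the path; C8-C2 is 2.10 Å long (bond order 0.04), N4-C1 is 2.47 Å long (0.02), C8-N4 is 1.41 Å long (1.05).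

I note these values and move on. The next thing to look at is the top of the profile, with the same three contacts. I want the gap across the four-membered ring on both sides, and I want to see what C8 still holds of N4. There, 37% into that stretch the energy stands at 79.0 kcal/mol; C8-C2 is 1.64 Å long (bond order 0.56), N4-C1 is 2.02 Å long (0.45), C8-N4 is 1.53 Å long (0.82).

That places the saddle point on the path. Now its height as a barrier. The computed path has a 79.0 kcal/mol barrier in electronic energy above the minimum at the reactant end of the path at B3LYP-D3(BJ)/def2-SVP in the gas phase. A second treatment of the same geometries yields a 78.7 kcal/mol barrier in electronic energy above the minimum at the reactant end of the path at ωB97M-V/def2-TZVP//B3LYP-D3(BJ)/def2-SVP in the gas phase.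

One question remains, the one on sequence. C8 is the atom that takes on a new partner and gives one up. I ask how its new bond to carbon stands against its old bond to nitrogen. The answer from the calculation is that along the path C8-N4 lags behind C8-C2.

N4 is in the same position: one partner taken on, one given up. I ask the same of its two bonds, and along the path C8-N4 lags behind N4-C1.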